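Let us start with what is drawn. The diene `[CH2:7]=[CH:8]/[CH:4]=[CH:6]/Cl` is a chain of four carbons with a chlorine on the terminus C6 and a plain methylene end at C7. Its partner `CO[C:3]1=[CH:5]CCC1=O` is a five-membered ring with a methoxy group on C3, a ring carbonyl next to C3, and one hydrogen on C5. Two new bonds are needed, C7-C5 forms and C6-C3 forms, while C8-C4 rises to a double bond and C7-C8, C4-C6 and C3-C5 drop to single bonds. At the transition state the reacting atoms form a ring of six, in the endo shape.

What would one say from the structures alone? The forecaster reasoned that the carbonyl pulls density from the alkene, while it thought the methoxy group pushes density back and partly cancels that pull. To the forecaster the chlorine made the diene only a weak nucleophile. It reasoned that C3 must become a fully substituted carbon on the way, which should add to the climb. The diene was also expected to pay for reaching its less stable s-cis form. For the energy of reaction, the forecaster argued that trading two pi bonds for two sigma bonds should release a great deal. It thought that the quaternary carbon, the cis ring fusion and the lost conjugation of alkene and carbonyl would trim that release.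

Now we need a convention: the level is ωB97M-V/def2-TZVP//B3LYP-D3(BJ)/def2-SVP in the gas phase and the energies are given in electronic energy, unless something else is named; a barrier is counted from the separated molecules. For our saddle point the calculation gives a barrier of 19.3 kcal/mol in electronic energy above the separated molecules at ωB97M-V/def2-TZVP//B3LYP-D3(BJ)/def2-SVP in the gas phase. On the height, the blind forecast of 24.0 kcal/mol for the barrier in electronic energy above the separated molecules at ωB97M-V/def2-TZVP//B3LYP-D3(BJ)/def2-SVP in the gas phase came out 4.7 kcal/mol too high. The blind forecast of -30.0 kcal/mol for the reaction energy in electronic energy between the separate, relaxed molecules of the two sides at ωB97M-V/def2-TZVP//B3LYP-D3(BJ)/def2-SVP in the gas phase came out 6.1 kcal/mol too high.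

Next we change the kind of energy and keep the zero. With vibrations at rest we have a barrier of 21.2 kcal/mol in electronic energy with zero-point energy above the separated molecules at ωB97M-V/def2-TZVP//B3LYP-D3(BJ)/def2-SVP in the gas phase, and the thermal step leads to a barrier of 20.3 kcal/mol in enthalpy above the separated molecules at ωB97M-V/def2-TZVP//B3LYP-D3(BJ)/def2-SVP in the gas phase. The harmonic treatment yields a barrier of 35.2 kcal/mol in free energy (harmonic, 1 atm) above the separated molecules at ωB97M-V/def2-TZVP//B3LYP-D3(BJ)/def2-SVP in the gas phase. Handling the soft vibrations differently, we find a barrier of 35.5 kcal/mol in free energy (low modes after Grimme, 1 atm) above the separated molecules at ωB97M-V/def2-TZVP//B3LYP-D3(BJ)/def2-SVP in the gas phase. The standard state of a free energy for dissolved species is a fixed reference concentration of one mole per litre in place of a reference pressure. With that reference the same saddle point has a barrier of 33.6 kcal/mol in free energy (low modes after Grimme, 1 M) above the separated molecules at ωB97M-V/def2-TZVP//B3LYP-D3(BJ)/def2-SVP in the gas phase.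

Finally, from where do we count? The two molecules can meet in a complex, and from there the computed value is a barrier of 19.9 kcal/mol in electronic energy above the complex of the two partners at ωB97M-V/def2-TZVP//B3LYP-D3(BJ)/def2-SVP in the gas phase.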